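Which bonds have to be made and broken, by atom label, in `CCC(=O)[N-:3][N+:1](C)=[CH2:4].CO[CH:2]=[CH2:8]>>CCC(=O)[N:3]1[N:1](C)[CH2:4][C@@H:2](OC)[CH2:8]1`?

As drawn, from left to right, this step is a 1,3-dipolar cycloaddition of an azomethine imine to an alkene.

The bonds to be made are C4-C2, which forms between the methylene carbon of the azomethine imine and the methoxy-bearing carbon of the alkene, and N3-C8, which forms between the acylated nitrogen and the methylene end of the alkene. No pair of bonded atoms comes apart: C4-N1 drops to a single bond, and C2-C8 drops to a single bond.

The left side holds two molecules. In the azomethine imine, N1 carries a formal positive charge, a methyl group, a double bond to the methylene carbon C4 and a single bond to N3, and N3 carries a formal negative charge and a propanoyl group. The other molecule is methyl vinyl ether, in which C2 bears one hydrogen and the methoxy group and is double-bonded to the methylene carbon C8. The right side holds one molecule without formal charges: a saturated ring of five atoms, running N3, N1, C4, C2, C8. C2 is a stereocentre there, drawn with one defined configuration.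

All energies are electronic energies in the gas phase; reaction energies are differences between the separate, relaxed molecules of the two sides; the two levels differ in how the energy is computed, not in the structures: the geometries are those of B3LYP-D3(BJ)/def2-SVP.

At B3LYP/def2-SVP this step's reaction energy is -36.4 kcal/mol; at B3LYP-D3(BJ)/def2-SVP it is -43.8 kcal/mol, a shift of -7.4 kcal/mol.

In this class, with 494 steps counted, the shift has its median at -8.6 kcal/mol; -10.2 kcal/mol to -7.3 kcal/mol holds eight of ten; this step, one of those counted, lies inside that span.

With a further step of this class in hand, its reaction energy at B3LYP/def2-SVP less 8.6 kcal/mol stands for the one at B3LYP-D3(BJ)/def2-SVP, with a margin of 1.6 kcal/mol (how far that span reaches from its median); what the margin covers is the shift's spread among the counted steps, not the error of either level.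

Applied to this step, the rule turns -36.4 kcal/mol into -45.0 kcal/mol (less 8.6 kcal/mol), against -43.8 kcal/mol at B3LYP-D3(BJ)/def2-SVP, 1.2 kcal/mol away, inside the margin; if the 8.6 kcal/mol is left out, the gap comes to 7.4 kcal/mol.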